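`O=C(C(F)(F)F)[C:6](/[CH:9]=[CH:4]\[CH:7]=[CH2:1])=[CH2:2]>>O=C(C(F)(F)F)[C:6]1=[CH:9][CH:4]=[CH:7][CH2:1][CH2:2]1`

`c1ccc(O[C:6](/[CH:9]=[CH:4]\[CH:7]=[CH2:1])=[CH2:2])cc1>>c1ccc(O[C:6]2=[CH:9][CH:4]=[CH:7][CH2:1][CH2:2]2)cc1`

Read from left to right, both reactions drawn here are of one class: each is a 6 pi electrocyclic ring closure.

One change separates the two structures: the group on C6. The trifluoroacetyl member has a trifluoroacetyl group there, bonded to C6 through its carbonyl carbon, which also bears a trifluoromethyl group. The phenoxy member has a phenoxy group there, bonded to C6 through its oxygen, which also bears a phenyl ring. The rest of the drawing is common to both. Each reactant is a substituted hexatriene, an open carbon chain running C2, C6, C9, C4, C7, C1, with double bonds drawn at C6-C2, C4-C9 and C1-C7. The middle double bond is drawn cis.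

The bond changes are the same in both members. C1-C2 forms between the two chain ends. No bond breaks. C6-C2 drops to a single bond, C4-C9 drops to a single bond, and C1-C7 drops to a single bond. C9-C6 rises to a double bond, and C7-C4 rises to a double bond. The group is on C6, which gets no new neighbour and stands next to C2, one end of the new bond. Each product is a substituted cyclohexadiene, its ring closed through C1, C2, C6, C9, C4 and C7. C1 and C2 are now methylene carbons, and the group sits on C6, a ring carbon.

Every barrier below is an electronic energy in the gas phase; two barriers that lie 1.0 kcal/mol or less apart count as too close to call; no structure is optimised anew for either level: the geometries are those of B3LYP-D3(BJ)/def2-SVP; the two barriers have the same kind of zero: the reactant at its lowest located minimum.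

For the trifluoroacetyl member the barrier at B3LYP-D3(BJ)/def2-SVP is 20.1 kcal/mol, for the phenoxy member it is 26.9 kcal/mol; between the two lies a gap of 6.8 kcal/mol, the trifluoroacetyl member being the lower.

At ωB97M-V/def2-TZVP the barrier is 23.6 kcal/mol for the trifluoroacetyl member and 29.3 kcal/mol for the phenoxy member, a gap of 5.7 kcal/mol with the trifluoroacetyl member as the lower.

From B3LYP-D3(BJ)/def2-SVP to ωB97M-V/def2-TZVP the trifluoroacetyl member's barrier moves by +3.5 kcal/mol and the phenoxy member's by +2.4 kcal/mol; the gap between the two, counted as the phenoxy member's barrier less the trifluoroacetyl member's, changes from +6.8 kcal/mol to +5.7 kcal/mol, by 1.1 kcal/mol.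

Across 108 counted pairs of 88 reactions in this class, the sizes of the moves have these medians: 2.4 kcal/mol for a barrier, 0.7 kcal/mol for a gap; for eight of ten gaps the move is 1.4 kcal/mol or less; where the gap is called at B3LYP-D3(BJ)/def2-SVP, in 74 pairs, the order holds at ωB97M-V/def2-TZVP in 47, turns in none and is too close to call in 27; the count takes in this pair too.

For a further pair of this class, what the gap is at B3LYP-D3(BJ)/def2-SVP serves as the estimate at ωB97M-V/def2-TZVP, and eight of ten stay within 1.4 kcal/mol of that; a barrier by itself moves by 2.4 kcal/mol in the median, at least twice as far as a gap (0.7 kcal/mol); these numbers are on the change of level alone, not on how true either level is.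

Worked on this pair: a move of 1.1 kcal/mol, within the allowance of 1.4 kcal/mol; the order of the two holds, with the trifluoroacetyl member the lower at B3LYP-D3(BJ)/def2-SVP as at ωB97M-V/def2-TZVP.

How often such an estimate holds was counted on some computed cases of the class; for further cases it may hold less often.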